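Which bonds change between the named atoms in `COc1ccc([Se@@:4]([CH2:6][CH3:8])=[O:3])cc1>>[CH2:8]=[CH2:6].COc1ccc([Se:4][OH:3])cc1`, and how high is the barrier of this step?

Selenium Se4 of `[CH3:8][CH2:6][Se@@:4](=[O:3])c1ccc(OC)cc1` carries three groups as drawn: oxygen O3 on a double bond, an ethyl chain through its methylene carbon C6, and an aryl ring through a ring carbon. The aryl ring is a six-membered benzene ring, and a methoxy group stands on it para to the selenium. Next to Se4, C6 bears two hydrogens and the methyl carbon C8; C8 bears three hydrogens, and H8 is one of them. Se4 is a stereocentre, with its configuration marked in the drawn reactant. The step drawn here, read from left to right, is a selenoxide syn elimination.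

The reactant is a single molecule, and the step splits it into two. O3 and H8 are not bonded in the reactant; the chain of Se4, C6 and C8 lies between them. H8-C8 breaks, and H8-O3 forms. C6-Se4 breaks, which detaches the two-carbon chain from selenium. C8-C6 rises to a double bond. The bond from selenium to the aryl ring and the methoxy group stand the same on both sides of the arrow. The products are `[CH2:8]=[CH2:6]`, in which C6 and C8 are joined by a double bond, and `COc1ccc([Se:4][OH:3])cc1`, in which O3 bears the former H8 and Se4 bears the aryl ring and O3 through single bonds.

Both barriers are electronic energies in the gas phase, counted from the reactant at its lowest located minimum, on geometries from B3LYP-D3(BJ)/def2-SVP. +0.4 kcal/mol: by so much this step's barrier moves from B3LYP/def2-SVP, 19.0 kcal/mol, to B3LYP-D3(BJ)/def2-SVP, 19.4 kcal/mol. Of its class 64 steps are computed alike: for them that move has a median of +0.7 kcal/mol, and eight of ten lie between +0.1 kcal/mol and +1.1 kcal/mol: this step lies inside that span. For a next step of this class computed alike: add the class's median to the barrier at B3LYP/def2-SVP and allow for 0.6 kcal/mol: in eight of ten or more of these steps the sum lay that near the barrier at B3LYP-D3(BJ)/def2-SVP. For this step the sum is 19.7 kcal/mol and the barrier at B3LYP-D3(BJ)/def2-SVP 19.4 kcal/mol: 0.3 kcal/mol apart, within the allowance; without the median added the miss is 0.4 kcal/mol; this step is itself among the 64 steps counted. With the geometries unchanged, a better level, ωB97M-V/def2-TZVP, gives this step a barrier of 27.2 kcal/mol.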